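`N#Cc1ccc([C:4]2=[C:1](Cl)[CH2:8][O:7][C:2](=O)[CH2:6]2)cc1`

The chlorine sits on C1, right next to the methylene C8, and that methylene is bonded to the ring oxygen O7. The para-cyanophenyl group sits on C4, right next to the methylene C6, and C6 is bonded to the carbonyl carbon C2. C1 and C4 share the ring double bond. The reactant is a six-membered ring with the ester group built into it. The step as drawn is `N#Cc1ccc([C:4]2=[C:1](Cl)[CH2:8][O:7][C:2](=O)[CH2:6]2)cc1>>N#Cc1ccc([C:4]([C:1](Cl)=[CH2:8])=[CH2:6])cc1.O=[C:2]=[O:7]`. Two bonds break, C6-C2 and C8-O7, and C2 and O7 leave as carbon dioxide. In the drawing, C6-C4, C1-C8 and C2-O7 each rise to a double bond, and C4-C1 drops to a single bond.

As drawn, from left to right, this step is a retro-hetero-Diels-Alder loss of carbon dioxide from a 3,6-dihydro-2-pyranone to a diene.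

The forecaster reasoned that electrons could shift outward from the C4-C1 double bond in a single event with no intermediate. It expected C8-O7 to stretch further than C6-C2 because the carbon-oxygen bond should be the weaker one. The forecaster argued that O7 could carry negative charge shared with the carbonyl oxygen. It thought that C8 should take on positive character with help from the chlorine on C1, but was probably mistaken about that help, since a chlorine on the middle carbon of an allyl unit withdraws electrons and cannot share the charge by resonance. The forecaster thought that the cyano-bearing aryl group on C4 should help C6-C2 less. It judged that both bonds should be partly broken at a transition state roughly midway. The forecaster reasoned that conjugation with the aryl group should give the diene little stabilization, and it guessed a barrier on that ground.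

Now to the calculation. Unless something else is named, an energy here is an electronic energy at B3LYP-D3(BJ)/def2-SVP in the gas phase, and a barrier is counted from the minimum at the reactant end of the path. The charges are IAO charges and the bond orders are of Wiberg's kind, in the IAO basis.

Look at C6-C2 and C8-O7: 25% into the stretch of the path in which the bonds change, the electronic energy at B3LYP-D3(BJ)/def2-SVP in the gas phase stands at 31.8 kcal/mol above the minimum at the reactant end of the path; C6-C2 is 1.57 Å long (bond order 0.89), C8-O7 is 1.89 Å long (0.68).

Where is the top of the path? The transition state lies at 52% of the stretch of the path in which the bonds change. How high is that point? The calculation gives a 48.7 kcal/mol barrier in electronic energy above the minimum at the reactant end of the path at ωB97M-V/def2-TZVP//B3LYP-D3(BJ)/def2-SVP in the gas phase. The path's own figure is a 43.4 kcal/mol barrier in electronic energy above the minimum at the reactant end of the path at B3LYP-D3(BJ)/def2-SVP in the gas phase. The blind forecast of 39.0 kcal/mol for the barrier in electronic energy above the minimum at the reactant end of the path at B3LYP-D3(BJ)/def2-SVP in the gas phase was 4.4 kcal/mol too low.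

How far have the bonds come there? The blind forecast that the transition state would be central holds: judged by how far the bond changes have come at the transition state, 53% on average (under 40% early, over 60% late), the transition state is central; the per cent of the stretch says where it lies on the way, which is another measure.

Do C8-O7 and C6-C2 change together or one after the other? The blind forecast that C8-O7 would change before C6-C2 along the path holds: along the path C8-O7 changes before C6-C2. C8-O7 is half changed at 41% of the stretch of the path in which the bonds change, and C6-C2 is half changed at 60% of that stretch. As for the shape of the whole route, the blind forecast that the path would run in one stage holds: the path runs in one stage.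

Now C6-C2 and C8-O7 again: 99% into the stretch of the path in which the bonds change, the electronic energy at B3LYP-D3(BJ)/def2-SVP in the gas phase stands at 20.2 kcal/mol above the minimum at the reactant end of the path; C6-C2 is 2.35 Å long (bond order 0.08), C8-O7 is 2.48 Å long (0.02).

At 99% of that stretch the path is not yet at its end: the energy there lies 22.3 kcal/mol above the minimum at the product end of the path. The step has a reaction energy of -2.1 kcal/mol in electronic energy between the minima at the two ends of the path at B3LYP-D3(BJ)/def2-SVP in the gas phase.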